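Start with what the forecaster had in front of it: the structures and the bonds that change. What did it lack? Every number of the calculation. You get the same drawing: `C[S@+]([O-])(C[CH:4][NH2:3])=NS(=O)(=O)OC[C@H]1O[C@@H](n2cnc3c(N)ncnc32)[C@H](O)[C@@H]1O.O(C([CH:2]=[CH2:1])=O)C>>COC(=O)[CH:2][CH2:1][C@@H:4](C[S@+](C)([O-])=NS(=O)(=O)OC[C@H]1O[C@@H](n2cnc3c(N)ncnc32)[C@H](O)[C@@H]1O)[NH2:3]`. The step is an attack of a carbon radical on an alkene with an acceptor group. In the substrate, C4 carries N3 and a methylene that leads to the sulfur. In the methyl acrylate, C1 is the terminal carbon and C2 carries the ester group. The new bond is C4-C1, and C1-C2 becomes single.

So what can you reason from that alone? The forecaster reasoned that the radical at C4 should attack C1 and leave the unpaired electron on C2. It expected the ester group to stabilise that electron by delocalisation. The forecaster concluded that the step should be clearly exothermic. It thought the lone pair on N3 would feed the singly occupied orbital at C4 and make the radical strongly nucleophilic. The forecaster argued that charge transfer to the electron-poor acrylate should help at the transition state. It judged that the sulfur group on the neighbouring methylene would temper this nucleophilicity. Pyramidalisation at C4 should also cost the radical some of its stabilisation. The forecaster reasoned that contacts between the acrylate and the large substrate would have to be paid for, at least in part. It concluded that these costs would put the barrier above what polarity alone might give. For the new bond, the forecaster pictured an early transition state with C4-C1 long.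

Now to the calculation. Before any energy, one convention: counting starts at the two partners' complex, in gas-phase electronic energy. The origin of the energies and structures is a neural network potential, OrbMol v2.

What is the energy balance of the step? You get a -7.9 kcal/mol reaction energy between the minima at either end. And how high is the climb? The computation shows a 12.4 kcal/mol barrier. The blind guess of 7.5 kcal/mol for the barrier came out 4.9 kcal/mol too low. The start is one located arrangement of the partners, in one conformer, which need not be the lowest.

Now the bonds, one at a time. For C1-C2 you have C1-C2 at 1.32 Å at the start of the path, a C1-C2 distance of 1.37 Å in the transition state and a C1-C2 distance of 1.48 Å at the product end of the path. Look next at the bond from C4 to its nitrogen, with C4-N3 measuring 1.37 Å at the reactant end of the path, a C4-N3 distance of 1.38 Å in the transition structure and a C4-N3 distance of 1.45 Å in the path's last minimum. And the new bond? You find C4-C1 at 1.56 Å at the path's end and a C4-C1 distance of 2.20 Å in the transition structure. The forecast of 2.29 Å for C4-C1 ended up 0.09 Å too long. The potential mimics ωB97M-V in def2-TZVPD.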